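Start with what sits on the two carbons that lose hydrogen, and keep the drawing in front of you: `O=C(C(F)(F)F)[C@@H:4]1O[CH2:5][CH:7]=[CH:2]1>>O=C(C(F)(F)F)[c:4]1o[cH:5][cH:7][cH:2]1.[H][H]`. As drawn, from left to right, this step is a loss of dihydrogen from a five-membered ring (a 1,4-elimination across the ring). What do you have on the left? The reactant `O=C([C@H:4]1[CH:2]=[CH:7][CH2:5]O1)C(F)(F)F` is a dihydrofuran, a five-membered ring of one oxygen and four carbons, and you will find C4 and C5 both bonded to the ring oxygen. C4 carries H4 and a trifluoroacetyl group, which is a ketone carbonyl capped by a trifluoromethyl group, and the drawing gives C4 a defined configuration. C5 carries H5 and one further hydrogen. C2 and C7 complete the ring, joined by a double bond, with C2 bonded to C4 and C7 bonded to C5. And on the right? You see two molecules: the furan `O=C([c:4]1[cH:2][cH:7][cH:5]o1)C(F)(F)F`, with the trifluoroacetyl group on C4, one hydrogen on C5 and none on C4, and dihydrogen, `[H][H]`. Which bonds are gone? H4-C4 breaks and C5-H5 breaks. Which are new? H4-H5 forms, joining the hydrogen from C4 to the hydrogen from C5. Inside the ring, C4-C2 rises to a double bond, C7-C5 rises to a double bond, and C2-C7 drops to a single bond. The geometries come from B3LYP-D3(BJ)/def2-SVP and stay the same at both levels; a reaction energy is the difference between the separate, relaxed molecules of the two sides; the comparison is of electronic energies in the gas phase. This step's reaction energy is 5.7 kcal/mol at B3LYP/def2-SVP and 8.0 kcal/mol at B3LYP-D3(BJ)/def2-SVP, a shift of +2.3 kcal/mol. For this class (210 counted steps), the median shift is +1.7 kcal/mol, with eight of ten between +1.4 kcal/mol and +2.1 kcal/mol; this step, one of those counted, lies over that span. For a further step of this class, add 1.7 kcal/mol to the value at B3LYP/def2-SVP, and the result estimates its reaction energy at B3LYP-D3(BJ)/def2-SVP, give or take 0.4 kcal/mol (how far the span above reaches from its median); such a margin covers the move from one level to the other and says nothing of the error left at the second. Worked on this step, 5.7 kcal/mol plus 1.7 kcal/mol makes 7.4 kcal/mol, against 8.0 kcal/mol at B3LYP-D3(BJ)/def2-SVP; the difference, 0.6 kcal/mol, is outside the margin.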